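The question is this: for the step `CC[N+:1](=[CH2:4])[O-:3].CCC/[CH:5]=[CH:7]\C>>CCC[C@@H:5]1[O:3][N:1](CC)[CH2:4][C@@H:7]1C`, how high is the barrier, how long are the two forming bonds at the transition state, and where along the path does that point lie?

The forecaster could see the two structures, the bonds that change, the level, the medium and what was asked, but it could see none of the numbers of the calculation. In the drawing, C4 is a methylene carbon on N1, O3 is the negatively charged oxygen on N1, C5 carries a propyl group and C7 carries a methyl group. The step drawn here, read from left to right, is a 1,3-dipolar cycloaddition of a nitrone to an alkene. Partner A is `[CH2:4]=[N+:1]([O-:3])CC`, which bears N1, O3 and C4, and partner B is `C/[CH:7]=[CH:5]\CCC`, which bears C5 and C7. C4-C7 forms and O3-C5 forms, closing a five-membered ring of C5, O3, N1, C4 and C7. C4-N1 drops to a single bond, and C7-C5 drops to a single bond.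

The forecaster judged the alkene to be electronically plain. It reasoned that the match of frontier orbitals should be modest with no activating group on the alkene. The two alkyl groups on the double bond were expected to raise the barrier somewhat. The forecaster assumed that the methyl and propyl groups would act as similar donors. The forecaster reasoned that the two forming bonds should be close in length, since neither alkene carbon seemed electronically distinguished. It argued that C4-C7 should be slightly shorter than O3-C5, given the larger and more diffuse overlap of carbon orbitals. The forecaster expected a central transition state, given a moderate barrier and a clearly exothermic reaction.

Now to the calculation. It locates a saddle point with a single imaginary frequency of 414i cm-1, and the path has a single stage. Of the stretching of the two forming bonds in the imaginary mode, C4-C7 makes up 65%, and of the stretching of the two forming bonds in the imaginary mode, O3-C5 makes up 35%. The optimised structure has C4-C7 measuring 2.14 Å at the transition state. The forecast of 2.20 Å for C4-C7 came out 0.06 Å too long, which counts as a hit. On the oxygen side stands O3-C5 measuring 2.19 Å. The forecast of 2.24 Å for O3-C5 came out 0.05 Å too long, which counts as a hit. The ring of the product has C4-C7 measuring 1.55 Å at the product end of the path and O3-C5 measuring 1.45 Å.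

How far have the bonds come at the saddle point? For this question, the bond orders are of Wiberg's kind, in the IAO basis and the charges are IAO charges, at B3LYP-D3(BJ)/def2-SVP. The two new links show C4-C7 with a bond order of 0.41 at the transition state and O3-C5 with a bond order of 0.32. Inside the partners, the computed structure has C4-N1 with a bond order of 1.35, C7-C5 with a bond order of 1.49 and N1-O3 with a bond order of 1.21. C4-C7 stands at 42% of its change in bond order, and O3-C5 stands at 34% of its change in bond order. On average the two forming bonds stand at 38% of their change in bond order, and the step has a synchronicity of 0.90 at the transition state. The blind forecast that the transition state would be central does not hold: the saddle point is early.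

How much charge has moved between the two molecules by then? Partner A has taken up 0.04 e of charge at the transition state, and partner B has given up 0.04 e of charge at the transition state. On the methylene end the values are -0.27 e on C4 at the reactant end of the path and -0.18 e on C4 at the transition state. The oxygen end shows -0.50 e on O3 at the reactant end of the path and -0.46 e on O3 at the transition state. The alkene carbon with the propyl group shows -0.13 e on C5 at the reactant end of the path and -0.07 e on C5 at the transition state. Its neighbour with the methyl group shows -0.15 e on C7 at the reactant end of the path and -0.16 e on C7 at the transition state.

What remains is the energy of the step. Here, unless something else is named, barriers are counted from the complex of the two partners and given in electronic energy, in the gas phase, at M06-2X/def2-TZVP//B3LYP-D3(BJ)/def2-SVP. The path computed for this step runs through the endo saddle point. The climb can first be split into what each partner pays for its distortion and what the two regain from their interaction. The 14.5 kcal/mol of electronic energy to distort partner A, the 11.0 kcal/mol of electronic energy to distort partner B and the electronic interaction energy of -16.5 kcal/mol between them add up to the barrier of 9.0 kcal/mol in electronic energy above the separated molecules at B3LYP-D3(BJ)/def2-SVP in the gas phase. Across the whole step, the calculation gives a reaction energy that comes to -27.2 kcal/mol in electronic energy between the minima at the two ends of the path at M06-2X/def2-TZVP//B3LYP-D3(BJ)/def2-SVP in the gas phase. The height asked for in the question is a barrier that comes to 19.8 kcal/mol in electronic energy above the complex of the two partners at M06-2X/def2-TZVP//B3LYP-D3(BJ)/def2-SVP in the gas phase. The blind forecast of 19.5 kcal/mol for the barrier in electronic energy above the complex of the two partners at M06-2X/def2-TZVP//B3LYP-D3(BJ)/def2-SVP in the gas phase came out 0.3 kcal/mol too low, which counts as a hit.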